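`Cl[B-:6](Cl)([CH2:8][CH:1]=[CH2:5])[N+:4](C1CCC1)=[CH2:2]`

Six atoms, B6, C8, C1, C5, C2 and N4, make up the ring in which the bonds change at the saddle point, and the step is drawn as `Cl[B-:6](Cl)([CH2:8][CH:1]=[CH2:5])[N+:4](C1CCC1)=[CH2:2]>>Cl[B:6](Cl)[N:4](C1CCC1)[CH2:2][CH2:5][CH:1]=[CH2:8]`. The step drawn here, read from left to right, is a transfer of the allyl group from boron to the imine carbon within the adduct of an allylborane with an imine, over a ring of six, giving an aminoborane.

In the reactant, B6 carries two chlorine atoms and a three-carbon chain attached through C8, and it bears the formal negative charge. N4 bears the formal positive charge; it is bonded to B6, to a four-membered carbon ring and, by a double bond, to the methylene carbon C2. The chain runs from C8 through C1 to C5, with a double bond between C1 and C5. In the product, C5-C2 is a new bond and C8-B6 is lost. C1-C8 rises to a double bond, C5-C1 drops to a single bond, and N4-C2 drops to a single bond. Both formal charges are gone from the drawing: B6 carries the two chlorine atoms and N4, while N4 carries B6, the four-membered ring and C2. The saddle point has the shape of a boat.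

The saddle point and the minima on both sides were optimised at B3LYP-D3(BJ)/def2-SVP in gas phase, and every other level named below is a single point on those geometries. How high is the barrier at each level, and how far apart do the levels place it? What reaction energy does each level give? Here the level is B3LYP-D3(BJ)/def2-SVP in the gas phase, energies are told in electronic energy and a barrier is measured from the reactant at its lowest located minimum, save where something else is named.

The levels are taken one functional name after another, and within a name one basis set after another. Under the name with which the geometry's own level opens, with B3LYP-D3(BJ)/def2-SVP as the reference, B3LYP/6-31G(d)//B3LYP-D3(BJ)/def2-SVP gives a barrier, counted from the reactant at its lowest located minimum, that is 1.7 kcal/mol higher, in electronic energy in the gas phase. Under that name, with another basis set, with B3LYP-D3(BJ)/def2-SVP as the reference, B3LYP-D3(BJ)/def2-TZVP//B3LYP-D3(BJ)/def2-SVP gives a barrier, counted from the reactant at its lowest located minimum, that is 2.0 kcal/mol higher, in electronic energy in the gas phase. Under the next name, with B3LYP-D3(BJ)/def2-SVP as the reference, M06-2X/6-311+G(d,p)//B3LYP-D3(BJ)/def2-SVP gives a barrier, counted from the reactant at its lowest located minimum, that is 3.6 kcal/mol higher, in electronic energy in the gas phase. With the second basis set of that name, with B3LYP-D3(BJ)/def2-SVP as the reference, M06-2X/def2-TZVP//B3LYP-D3(BJ)/def2-SVP gives a barrier, counted from the reactant at its lowest located minimum, that is 3.7 kcal/mol higher, in electronic energy in the gas phase. The last name brings one level, and with B3LYP-D3(BJ)/def2-SVP as the reference, ωB97X-D/6-311+G(d,p)//B3LYP-D3(BJ)/def2-SVP gives a barrier, counted from the reactant at its lowest located minimum, that is 3.8 kcal/mol higher, in electronic energy in the gas phase.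

The barriers themselves come in the same order of levels, opening with the geometry's own. On the geometries optimised at B3LYP-D3(BJ)/def2-SVP, the saddle point's and those of the minima on both sides, the barrier in electronic energy above the reactant at its lowest located minimum in the gas phase comes to 13.6 kcal/mol at B3LYP-D3(BJ)/def2-SVP, 15.3 kcal/mol at B3LYP/6-31G(d), 15.6 kcal/mol at B3LYP-D3(BJ)/def2-TZVP, 17.2 kcal/mol at M06-2X/6-311+G(d,p), 17.3 kcal/mol at M06-2X/def2-TZVP and 17.4 kcal/mol at ωB97X-D/6-311+G(d,p).

What remains is the energy of the aminoborane against the adduct. The step carries a -22.0 kcal/mol reaction energy in electronic energy between the reactant and the product, each at its lowest located minimum at B3LYP-D3(BJ)/def2-SVP in the gas phase. Next comes a -24.6 kcal/mol reaction energy in electronic energy between the reactant and the product, each at its lowest located minimum at B3LYP/6-31G(d)//B3LYP-D3(BJ)/def2-SVP in the gas phase. The list continues with a -21.0 kcal/mol reaction energy in electronic energy between the reactant and the product, each at its lowest located minimum at B3LYP-D3(BJ)/def2-TZVP//B3LYP-D3(BJ)/def2-SVP in the gas phase. Under the next name stands a -20.3 kcal/mol reaction energy in electronic energy between the reactant and the product, each at its lowest located minimum at M06-2X/6-311+G(d,p)//B3LYP-D3(BJ)/def2-SVP in the gas phase. Its second basis set brings a -21.5 kcal/mol reaction energy in electronic energy between the reactant and the product, each at its lowest located minimum at M06-2X/def2-TZVP//B3LYP-D3(BJ)/def2-SVP in the gas phase. The last name brings a -22.7 kcal/mol reaction energy in electronic energy between the reactant and the product, each at its lowest located minimum at ωB97X-D/6-311+G(d,p)//B3LYP-D3(BJ)/def2-SVP in the gas phase.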